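Bonds to make and break, labels as drawn: `CC[N+:5](=[CH2:6])[O-:8].C[N:3]=[CH2:1]>>CC[N:5]1[CH2:6][N:3](C)[CH2:1][O:8]1`. As drawn, from left to right, this step is a 1,3-dipolar cycloaddition of a nitrone to an imine. C6-N3 and O8-C1 are the two new bonds. Nothing breaks outright: C6-N5 drops to a single bond, and N3-C1 drops to a single bond. Two molecules stand on the left. In the nitrone, the methylene end C6 is doubly bonded to N5, which carries the ethyl group and a formal plus charge, and O8 is singly bonded to N5 and carries a formal minus charge. In the imine, the methylene end C1 is doubly bonded to N3, which carries a methyl group. One neutral molecule stands on the right, a saturated five-membered ring: O8 is bonded to N5, C6 stands between N5 and N3, and C1 stands between N3 and O8. Reaction energies are differences between the separate, relaxed molecules of the two sides; the comparison is of electronic energies in the gas phase; both levels are run on one set of geometries, from B3LYP-D3(BJ)/def2-SVP. The reaction energy of this step is -17.8 kcal/mol at B3LYP/def2-SVP, -23.0 kcal/mol at B3LYP-D3(BJ)/def2-SVP; the shift is -5.2 kcal/mol. For this class (73 counted steps), the same change of level shifts the reaction energy by -7.5 kcal/mol in the median, by -8.5 kcal/mol to -6.2 kcal/mol in eight of ten; among those counted, this step lies over that span. With a further step of this class in hand, the reaction energy at B3LYP-D3(BJ)/def2-SVP is estimated as the one at B3LYP/def2-SVP less 7.5 kcal/mol, with a margin of 1.3 kcal/mol, that span's farthest reach from its median; it is the shift's spread that the margin measures: how near either level comes to the true value is another matter. This step by the rule: -17.8 kcal/mol less 7.5 kcal/mol comes to -25.3 kcal/mol; the value computed at B3LYP-D3(BJ)/def2-SVP is -23.0 kcal/mol; the difference, 2.3 kcal/mol, is outside the margin.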